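`CC(=O)N[CH2:1][CH2:3][Se@@:6](C)=[O:4]>>CC(=O)N[CH:1]=[CH2:3].C[Se:6][OH:4]`

`C[Se@:6](=[O:4])[CH2:3][CH2:1]C(=O)C(F)(F)F>>C[Se:6][OH:4].O=C(C(F)(F)F)[CH:1]=[CH2:3]`

The two reactions shown share their class: either one, taken from left to right as drawn, is a selenoxide syn elimination.

The single change between the two structures is one group: an acetamido group, bonded through its nitrogen, in the acetamido member, and a trifluoroacetyl group, bonded through its carbonyl carbon, in the trifluoroacetyl member. On the left-hand side of each reaction stands one molecule, a selenoxide whose selenium atom Se6 carries the oxygen O4 and the methylene carbon C3; C3 is bonded to C1, and C1 carries the hydrogen H1. On the right-hand side stand two molecules. One is identical in both members, a selenium compound in which Se6 carries O4 and O4 carries the former H1. The other is an alkene with C1 and C3 as its double-bonded carbons. In both reactions H1-O4 forms, H1-C1 breaks and C3-Se6 breaks, C1-C3 rises to a double bond, and O4-Se6 drops to a single bond. The changed group stands directly on C1, an atom whose bonds change: on the left-hand side C1 is a saturated carbon next to C3, and on the right-hand side it is one end of the new double bond.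

The reaction energies compared are electronic ones, from the single level B3LYP-D3(BJ)/def2-SVP; two reaction energies within 1.0 kcal/mol of each other are too close to call; otherwise the more negative one is named as the lower; structures are not part of the comparison: reactants and products are the gas-phase ones in both media; a reaction energy is, for both members, the difference between the separate, relaxed molecules of the two sides, left-hand side subtracted from right-hand side.

The acetamido member's reaction energy in the gas phase amounts to 0.1 kcal/mol, the trifluoroacetyl member's to 5.8 kcal/mol: the acetamido member is lower in reaction energy by 5.7 kcal/mol.

In a conductor-like polarizable continuum model of acetonitrile, 0.4 kcal/mol is computed as the reaction energy of the acetamido member, 7.5 kcal/mol as that of the trifluoroacetyl member: a difference of 7.1 kcal/mol, and the acetamido member lies lower.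

Subtracting the acetamido member's reaction energy from the trifluoroacetyl member's gives the energy of a formal exchange: the trifluoroacetyl member's reaction forwards, the acetamido member's backwards.

The acetamido member's reaction energy shifts by +0.3 kcal/mol between the gas phase and the conductor-like model of acetonitrile; the trifluoroacetyl member's shifts by +1.7 kcal/mol; the difference between the two changes by 1.4 kcal/mol, from +5.7 kcal/mol to +7.1 kcal/mol.

Within the class (67 counted pairs from 71 reactions), the median sizes are 1.1 kcal/mol for the shift of a reaction energy and 1.1 kcal/mol for the change of a difference; in eight pairs out of ten the change stays at 1.7 kcal/mol or less; a lower member can be named in the gas phase in 49 pairs: in the conductor-like model of acetonitrile the same member is lower in 40, the other in none, and the call is too close in 9; this pair is one of the pairs counted for the class.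

Given a further pair from this class, carry the difference in the gas phase over unchanged; eight times out of ten the difference in the conductor-like model of acetonitrile lies within 1.7 kcal/mol of that; the lower member stays the lower in 40 of 49 pairs that can be ranked; here the difference is no steadier than a single reaction energy, whose median shift is 1.1 kcal/mol against 1.1 kcal/mol; the 1.7 kcal/mol reflects how the differences scatter, not how accurate the continuum model is.

Carried over unchanged, this pair's difference would be off by 1.4 kcal/mol, within the 1.7 kcal/mol allowed; in the gas phase as in the conductor-like model of acetonitrile, the lower reaction energy belongs to the acetamido member.

How often such an estimate holds was counted on some computed cases of the class; for further cases it may hold less often.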